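`C[N:4]=[C:9]=O.O[CH:1]=[CH2:8]`

Which bonds among N4, C9, C1 and C8 have to be made, which have to give up a double bond in `C[N:4]=[C:9]=O.O[CH:1]=[CH2:8]>>C[N:4]1[C:9](=O)[CH:1](O)[CH2:8]1`, and what barrier does this step have in two kinds of calculation? A carbon-carbon bond forms, a carbon-nitrogen bond forms, a carbon-carbon double bond becomes a single bond and a carbon-nitrogen double bond becomes a single bond: this step and the other members of its class, steps that start from two molecules, taken from a public data set and computed anew, share this pattern of bonds. In the steps of one class the same bonds change and the same ones share an atom; the members have at most 10 non-hydrogen atoms. One molecule, `C[N:4]=[C:9]=O`, is methyl isocyanate: N4 carries the methyl group and a double bond to C9, and C9 carries a double bond to oxygen as well. The other, `[CH2:8]=[CH:1]O`, is vinyl alcohol: C1 bears the hydroxyl group and one hydrogen, C8 is a methylene end, and a double bond joins the two. The C9-C1 bond forms between the isocyanate carbon and the hydroxyl-bearing carbon. The N4-C8 bond forms between the isocyanate nitrogen and the methylene end. C1-C8 drops to a single bond, and N4-C9 drops to a single bond. At the saddle point the reacting atoms make up a ring of four atoms. The product, `C[N:4]1[CH2:8][CH:1](O)[C:9]1=O`, is a four-membered lactam: N4 now bears the methyl group, C8 and the carbonyl carbon C9, while C1 bears the hydroxyl group, one hydrogen, C9 and C8. Gas phase, electronic energies, barriers from the separated molecules; the geometries come from B3LYP-D3(BJ)/def2-SVP. The barrier of this step: 45.3 kcal/mol at M06-2X/def2-TZVP; 42.8 kcal/mol at ωB97M-V/def2-TZVP; the move, -2.5 kcal/mol. Over 85 steps of the class, computed alike, that change has a median of -1.0 kcal/mol; its middle eight tenths run from -2.0 kcal/mol to -0.4 kcal/mol: this step lies under the lower end of that span. For a next step computed alike expect the barrier at ωB97M-V/def2-TZVP within 1.0 kcal/mol of its barrier at M06-2X/def2-TZVP plus the class's median: it held in eight of ten or more of these steps. This step's own barriers, 45.3 kcal/mol at M06-2X/def2-TZVP and 42.8 kcal/mol at ωB97M-V/def2-TZVP, differ by 2.5 kcal/mol; the class's median added gives a sum of 44.3 kcal/mol, 1.5 kcal/mol away: outside the allowance. This step is itself among the 85 steps counted.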